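`C/[CH:1]=[CH:3]\CO.N#Cc1cccc([C:10](=[O:5])[O:9][OH:7])c1`

Question: what does exchanging the hydroxymethyl group on C3 for a cyanomethyl group do to the barrier of this epoxidation and to its transition state?

The alkene `C/[CH:1]=[CH:3]\CO` carries a methyl group on C1 and a hydroxymethyl group on C3, and `C/[CH:1]=[CH:3]\CC#N` has a cyanomethyl group on C3 in its place. The partner in both members is the peroxy acid `N#Cc1cccc([C:10](=[O:5])[O:9][OH:7])c1`, whose aryl ring bears a cyano group. The reaction as drawn is `C/[CH:1]=[CH:3]\CO.N#Cc1cccc([C:10](=[O:5])[O:9][OH:7])c1>>C[C@@H:1]1[C@H:3](CO)[O:7]1.N#Cc1cccc([C:10]([OH:5])=[O:9])c1`. C1-O7 and C3-O7 form, O7-O9 and O7-H7 break, and H7-O5 forms, so a three-membered ring closes on C1, C3 and O7. The varied group therefore stands directly on an atom that forms a new bond.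

From these structures the forecaster reasoned that the peracid oxygen would seek out electron density in the alkene. It reasoned that the cyano group would pull density from C1 and C3 and leave a poorer nucleophile. The hydroxymethyl group should withdraw less. The forecaster expected its hydroxyl to anchor the peracid at the transition state, with no solvent to compete. The forecaster concluded that both effects would give the hydroxymethyl member the lower barrier, and it judged the gap from the two effects combined.

Unless something else is named, an energy here is an electronic energy at ωB97M-V/def2-TZVP on geometries from B3LYP-D3(BJ)/def2-SVP in the gas phase and a barrier is counted from the separated molecules. On the direction of the effect, the blind forecast that the hydroxymethyl member would have the lower barrier holds: the barrier in electronic energy above the separated molecules at ωB97M-V/def2-TZVP//B3LYP-D3(BJ)/def2-SVP in the gas phase for the hydroxymethyl member, 16.0 kcal/mol, is lower than that for the cyanomethyl member, 20.3 kcal/mol. The blind forecast of 4.0 kcal/mol for the gap by which the hydroxymethyl member would lie below the other, both barriers taken in electronic energy above the separated molecules at ωB97M-V/def2-TZVP//B3LYP-D3(BJ)/def2-SVP in the gas phase, came out 0.3 kcal/mol too small, which counts as a hit. As a plain difference, the barrier in electronic energy above the separated molecules at ωB97M-V/def2-TZVP//B3LYP-D3(BJ)/def2-SVP in the gas phase of the cyanomethyl member lies 4.3 kcal/mol above that of the hydroxymethyl member.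

Now each transition state in turn. The varied group stands on C3. The next bond to ask about is C3-O7. In the optimised structures, C3-O7 at the transition state of the hydroxymethyl member, 2.15 Å, is longer than that bond at the transition state of the cyanomethyl member, 2.04 Å. Bond orders are Wiberg bond orders in the IAO basis, at B3LYP-D3(BJ)/def2-SVP. On how far this bond has come, the share of its change in bond order that C3-O7 has made at the transition state of the hydroxymethyl member, 28%, is smaller than that at the transition state of the cyanomethyl member, 34%.

The other new bond at the alkene is C1-O7. Inside the hydroxymethyl member, C1-O7 at the transition state of the hydroxymethyl member, 2.15 Å, and C3-O7, 2.15 Å, are about the same, and at the transition state of the hydroxymethyl member, C3-O7 and C1-O7 are about equally far along. For the cyanomethyl member, C1-O7 at the transition state of the cyanomethyl member, 2.15 Å, is longer than C3-O7, 2.04 Å. Across the rest of the bonds that change, the two members are about the same in the C1-O7 distance, the H7-O5 distance, the O7-H7 distance, the O7-O9 distance, the share of its change in bond order that C1-O7 has made, the share of its change in bond order that H7-O5 has made, the share of its change in bond order that O7-H7 has made and the share of its change in bond order that O7-O9 has made, all at the transition state.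

Each member also has its own internal comparisons. Among the bonds that break at O7, at the transition state of the hydroxymethyl member, O7-H7 is less advanced than O7-O9, and at the transition state of the cyanomethyl member, O7-H7 is less advanced than O7-O9. Beside the new bond at H7, O7-O9 is further along than H7-O5 at the transition state of the hydroxymethyl member, and at the transition state of the cyanomethyl member, O7-O9 is further along than H7-O5. The transition state is early in both members.

For the end of the step, the reaction energy in electronic energy between the separate, relaxed molecules of the two sides at ωB97M-V/def2-TZVP//B3LYP-D3(BJ)/def2-SVP in the gas phase for the hydroxymethyl member, -56.1 kcal/mol, is lower than that for the cyanomethyl member, -53.7 kcal/mol. A second pair of barriers stands beside the first: the barrier in electronic energy above the separated molecules at B3LYP-D3(BJ)/def2-SVP in the gas phase for the hydroxymethyl member, 4.1 kcal/mol, is lower than that for the cyanomethyl member, 9.5 kcal/mol.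

How does the C3-O7 distance at the transition state go with the barrier in this pair?

In this pair the lower barrier in electronic energy above the separated molecules at ωB97M-V/def2-TZVP//B3LYP-D3(BJ)/def2-SVP in the gas phase goes with the longer C3-O7 distance at the transition state.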